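Start with the groups on the reacting atoms of this step: `C=C[C:4]#[N+:6][O-:7].O=C1C=CC(=O)[CH:2]=[C:9]1Br>>C=C[C:4]1=[N:6][O:7][C@@:9]2(Br)C(=O)C=CC(=O)[C@@H:2]12`. As drawn, from left to right, this step is a 1,3-dipolar cycloaddition of a nitrile oxide to an alkene. What stands on the left? `C=C[C:4]#[N+:6][O-:7]` is a nitrile oxide: C4 carries a vinyl group and has a triple bond to N6, N6 bears the formal positive charge, and O7 bears the formal negative one. And its partner? `O=C1C=CC(=O)[C:9](Br)=[CH:2]1` is a bromoquinone, a six-membered carbon ring with two carbonyl groups. C2 and C9 share the double bond that reacts; C9 carries the bromine, C2 carries a hydrogen, and each of these two atoms stands next to a carbonyl carbon. Which bonds are new on the right? Two bonds form: C4-C2 and O7-C9. None of the drawn bonds breaks. C2-C9 drops to a single bond, and C4-N6 is drawn double on this side, with both formal charges gone. What, then, is the product? `C=C[C:4]1=[N:6][O:7][C@@:9]2(Br)C(=O)C=CC(=O)[C@@H:2]12` has a five-membered ring holding one nitrogen and one oxygen, fused to the six-membered carbon ring. In it, C9 bears bromine, O7, C2 and a carbonyl carbon, while C2 bears hydrogen, C4, C9 and a carbonyl carbon. C4 is joined to the vinyl group, C2 and N6. C2 and C9 are both drawn as stereocentres. Electronic energies in the gas phase are used throughout; by reaction energy is meant the difference between the separate, relaxed molecules of the two sides; both levels are run on one set of geometries, from B3LYP-D3(BJ)/def2-SVP. This step's reaction energy is -38.5 kcal/mol at M06-2X/def2-TZVP and -43.8 kcal/mol at ωB97M-V/def2-TZVP, a shift of -5.3 kcal/mol. For this class (1,539 counted steps), the shift has a median of -4.3 kcal/mol, eight of ten from -5.1 kcal/mol to -3.3 kcal/mol; among those counted, this step lies under that span. As to a further step of the class, the reaction energy at ωB97M-V/def2-TZVP is estimated as the one at M06-2X/def2-TZVP less 4.3 kcal/mol, with a margin of 1.0 kcal/mol (how far the span above reaches from its median); the margin is on the shift between the two levels alone, not on how accurate either level is. This step by the rule: -38.5 kcal/mol less 4.3 kcal/mol comes to -42.8 kcal/mol; the calculation at ωB97M-V/def2-TZVP has -43.8 kcal/mol; the difference, 1.0 kcal/mol, is inside the margin; a step beyond the span's end nearer the median can still lie inside the margin, which is the span's longer side.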